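Reading this as a synthetic chemist, I start with what hangs on the reacting atoms. The reaction as drawn is `[CH:9]#[N+:5][CH2-:6].CSC1=CC(=O)[CH:2]=[CH:1]C1=O>>CSC1=CC(=O)[C@H:2]2[CH:9]=[N:5][CH2:6][C@H:1]2C1=O`.

The small partner is `[CH:9]#[N+:5][CH2-:6]`. C9 carries one hydrogen and its only other neighbour is N5. N5 bears the formal positive charge, and C6, on its other side, is a methylene end with the formal negative charge. The other partner is `CSC1=CC(=O)[CH:2]=[CH:1]C1=O`, a six-membered ring with two carbonyl groups and a methylthio group. C1 and C2 are the two carbons of the ring double bond that has one hydrogen on each end. Each of them has a carbonyl carbon as its ring neighbour. The carbonyl beside C1 is bonded straight to the ring carbon that holds the methylthio group. The carbonyl beside C2 is bonded to the ring carbon with a hydrogen on it.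

The step drawn here, read from left to right, is a 1,3-dipolar cycloaddition of a nitrile ylide to an alkene.

The drawing says which ends meet: C9-C2 forms, C6-C1 forms, C2-C1 drops to a single bond, and C9-N5 drops to a double bond. The methylthio group, both carbonyl groups and the other ring double bond stand untouched in the drawing. C1 and C2 each keep their hydrogen and become stereocentres. The product is `CSC1=CC(=O)[C@H:2]2[CH:9]=[N:5][CH2:6][C@H:1]2C1=O`. It holds a new five-membered ring fused onto the six-membered ring. Going round that new ring, the atoms are C1, C2, C9, N5 and C6.

What I want from the calculation is the height of the climb and the place of its top. Energies are given in electronic energy at B3LYP-D3(BJ)/def2-SVP in the gas phase and a barrier is counted from the complex of the two partners, unless something else is named. Bond orders are Wiberg bond orders in the IAO basis.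

Watch the pairs C9-C2 and C6-C1 along the path: 25% into the stretch of the path in which the bonds change, the electronic energy at B3LYP-D3(BJ)/def2-SVP in the gas phase stands at 2.7 kcal/mol above the complex of the two partners; C9-C2 is 2.36 Å long (bond order 0.22), C6-C1 is 2.65 Å long (0.15).

Where does the transition state lie? The transition state is reached at 27% of the stretch of the path in which the bonds change.

How high is the barrier? It comes out as a 2.8 kcal/mol barrier above the complex of the two partners, in electronic energy at B3LYP-D3(BJ)/def2-SVP in the gas phase. Beside that stands a 3.3 kcal/mol barrier above the complex of the two partners, in electronic energy at ωB97M-V/def2-TZVP//B3LYP-D3(BJ)/def2-SVP in the gas phase.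

Is this transition state early or late? At the transition state the two forming bonds stand, on average, at 19% of their change in bond order; under 40% counts as early and over 60% as late, so it is early; the per cent of the stretch measures something else, the place on the way. The path has a single stage.

Now back to C9-C2 and C6-C1: 100% into the stretch of the path in which the bonds change, the electronic energy at B3LYP-D3(BJ)/def2-SVP in the gas phase stands at 49.0 kcal/mol below the complex of the two partners; C9-C2 is 1.54 Å long (bond order 0.95), C6-C1 is 1.73 Å long (0.87). The point at 100% of that stretch is not the path's end: its energy stands 7.9 kcal/mol above the minimum at the product end of the path. The calculation gives a -56.9 kcal/mol reaction energy between the minima at the two ends of the path, in electronic energy at B3LYP-D3(BJ)/def2-SVP in the gas phase. For steps of this kind the more reliable ωB97M-V/def2-TZVP puts the reaction energy about 8 kcal/mol lower than B3LYP-D3(BJ)/def2-SVP does, which would make it about -65 kcal/mol for this step.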